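Look at `N#[C:2][CH:3](N)[NH:5][N:9]=O>>[H]/[N:5]=[CH:3]/N.N#[C:2][N:9]=O`: N9-C2 has to form, C3-C2 has to break, and N5-N9 has to break. A class means here the same pattern of bonds that form, break or change their order, between the same elements; its members are steps of two public data sets, computed anew. What are you starting from? The reactant, `N#[C:2][CH:3](N)[NH:5][N:9]=O`, is built around one carbon, C3, and C3 carries four things: a hydrogen, an amino group, the cyano group through its carbon C2, and the nitrogen N5. N5 carries a hydrogen of its own, and its remaining bond goes to N9, the nitrogen of a nitroso group. Now read along the heavy atoms: C2, C3, N5, N9, an open chain in the reactant. C2 is triple-bonded to its nitrogen, and N9 is double-bonded to its oxygen. What does the step do to this chain? The two end atoms, C2 and N9, are joined by the new bond, and the two outer links of the chain are the ones lost. Does any hydrogen change its atom? None does: the hydrogen on C3, the hydrogen on N5 and those of the amino group stay where they are drawn. The link in the middle of the chain is the one left, and C3-N5 rises to a double bond. What comes out? Two molecules. One is formamidine, `[H]/[N:5]=[CH:3]/N`, with the amino group on C3. The other is nitrosyl cyanide, `N#[C:2][N:9]=O`, where N9 now bears the cyano group and its oxygen. And at the saddle point? There the reacting atoms C2, C3, N5 and N9 form a ring of four atoms. The geometries come from B3LYP-D3(BJ)/def2-SVP; the barriers, electronic energies in the gas phase, count from the minimum at the reactant end of the path. From M06-2X/def2-TZVP to ωB97M-V/def2-TZVP this step's barrier goes from 52.3 kcal/mol to 50.8 kcal/mol: by -1.5 kcal/mol. The class's own record, 48 steps computed alike: a median move of -1.0 kcal/mol, eight of ten from -1.9 kcal/mol to 0.0 kcal/mol: this step lies inside that span. A next step of this class computed alike: its barrier at M06-2X/def2-TZVP plus the class's median, give or take 1.0 kcal/mol, is what to expect at ωB97M-V/def2-TZVP: it held in eight of ten or more of these steps. For this step too the sum came within the allowance: 51.3 kcal/mol, 0.5 kcal/mol from its barrier at ωB97M-V/def2-TZVP; with nothing added the two barriers lie 1.5 kcal/mol apart; this step is itself among the 48 steps counted.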